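Student: Starting from the same furan and the same alkene, what are the four ways in which the ring can close, and how high is each barrier?

Begin with what all four paths share. The ring compound `N#C[c:5]1[cH:3][cH:7]o[cH:2]1` has five atoms, an oxygen flanked by C2 and C7, and a cyano group on C5. Its partner is `N#C[CH:9]=[CH2:6]`, in which C9 bears a cyano group and C6 is a methylene end. In every path two carbon-carbon bonds form, one at C7 and one at C2, and the reacting atoms make a ring of six atoms at the transition state. In the drawn product C3-C5 rises to a double bond, while the alkene bond of the partner drops to a single bond. As for the place of the saddle point between the two sides, the transition state is central in all four paths.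

Now the fork. In the two meta paths the new bonds are C7-C6 and C2-C9; in the two para paths they are C7-C9 and C2-C6. Each pairing comes in an exo and an endo form. The open questions are these: how long are the two new bonds at each saddle point, how far has each come, and how high is each barrier?

Before any word on progress, by bond order is meant the Wiberg bond order in the IAO basis, at B3LYP-D3(BJ)/def2-SVP.

Take the exo meta path, `N#C[c:5]1[cH:3][cH:7]o[cH:2]1.N#C[CH:9]=[CH2:6]>>N#C[C:5]1=[CH:3][C@@H:7]2O[C@H:2]1[C@@H:9](C#N)[CH2:6]2`. Its saddle point shows C7-C6 at 2.01 Å and C2-C9 at 2.23 Å at the transition state of the exo meta path. There, C7-C6 stands at 52% of its change in bond order, and C2-C9 stands at 40% of its change in bond order.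

The exo para path gives `N#C[C:5]1=[CH:3][C@H:7]2O[C@@H:2]1[CH2:6][C@@H:9]2C#N`. In its optimised structure, C2-C6 at the transition state of the exo para path, 1.90 Å, is shorter than C7-C9, 2.42 Å. On progress, C2-C6 is further along than C7-C9 at the transition state of the exo para path.

The endo para path gives `N#C[C:5]1=[CH:3][C@@H:7]2O[C@H:2]1[CH2:6][C@@H:9]2C#N`. Here C7-C9 at the transition state of the endo para path, 2.40 Å, is longer than C2-C6, 1.92 Å, and at the transition state of the endo para path, C2-C6 is further along than C7-C9.

The endo meta path gives `N#C[C:5]1=[CH:3][C@H:7]2[CH2:6][C@@H:9](C#N)[C@@H:2]1O2`, and its saddle point has C7-C6 at 2.01 Å and C2-C9 at 2.25 Å at the transition state of the endo meta path. In bond order, C7-C6 stands at 53% of its change in bond order, and C2-C9 stands at 39% of its change in bond order.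

With the geometries in hand we can ask about energies. For these, the level is ωB97M-V/def2-TZVP//B3LYP-D3(BJ)/def2-SVP in the gas phase and the energies are given in electronic energy, unless something else is named; a barrier is counted from the separated molecules.

The calculation finds a barrier on the exo meta path of 21.0 kcal/mol in electronic energy above the separated molecules at ωB97M-V/def2-TZVP//B3LYP-D3(BJ)/def2-SVP in the gas phase. Next comes a barrier on the exo para path of 20.7 kcal/mol in electronic energy above the separated molecules at ωB97M-V/def2-TZVP//B3LYP-D3(BJ)/def2-SVP in the gas phase. The third has a barrier on the endo para path of 20.3 kcal/mol in electronic energy above the separated molecules at ωB97M-V/def2-TZVP//B3LYP-D3(BJ)/def2-SVP in the gas phase. The fourth comes to a barrier on the endo meta path of 21.8 kcal/mol in electronic energy above the separated molecules at ωB97M-V/def2-TZVP//B3LYP-D3(BJ)/def2-SVP in the gas phase. Across the four there is a range of 1.5 kcal/mol between the lowest and the highest value of the barrier in electronic energy above the separated molecules at ωB97M-V/def2-TZVP//B3LYP-D3(BJ)/def2-SVP in the gas phase in the series.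

How do the products compare? In rising order of the reaction energy in electronic energy between the separate, relaxed molecules of the two sides at ωB97M-V/def2-TZVP//B3LYP-D3(BJ)/def2-SVP in the gas phase: the endo para path, -14.3 kcal/mol, and the exo para path, -13.6 kcal/mol, and the exo meta path, -13.4 kcal/mol, and the endo meta path, -13.3 kcal/mol, about the same.

What about the two meta paths side by side? The barrier in electronic energy above the separated molecules at ωB97M-V/def2-TZVP//B3LYP-D3(BJ)/def2-SVP in the gas phase on the endo meta path, 21.8 kcal/mol, and that on the exo meta path, 21.0 kcal/mol, are about the same.

And the two para paths? The barrier in electronic energy above the separated molecules at ωB97M-V/def2-TZVP//B3LYP-D3(BJ)/def2-SVP in the gas phase of the exo para path and that of the endo para path lie 0.4 kcal/mol apart, which counts as about the same.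

As for a verdict, the endo para path and the exo para path lie too close to name a winner.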